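Question: given `c1cncc(/[CH:5]=[CH:4]/COC/[CH:7]=[CH:8]/[CH:9]=[CH2:6])c1>>c1cncc([C@@H:5]2[CH2:6][CH:9]=[CH:8][C@@H:7]3COC[C@H:4]32)c1`, what are the barrier, the lengths of the forming bonds at the transition state and the position of that transition state on the path?

The forecaster could see the structures and the bonds that change; it could not see a single number of the calculation. As drawn, from left to right, this step is an intramolecular Diels-Alder reaction.

The reactant `[CH2:6]=[CH:9]/[CH:8]=[CH:7]/COC/[CH:4]=[CH:5]/c1cccnc1` carries a chain of four carbons, C7, C8, C9 and C6, with double bonds at C8-C7 and C6-C9. A separate double bond, C5-C4, bears the pyridine ring on C5. Two methylene groups and an oxygen link C4 to C7. The new bonds C6-C5 and C7-C4 form, C8-C7, C6-C9 and C5-C4 each drop to a single bond, and C9-C8 rises to a double bond. The product `C1=C[C@@H]2COC[C@H]2[C@H](c2cccnc2)C1` holds a six-membered carbon ring fused to a five-membered ring with the oxygen in it.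

The forecaster reasoned that neither partner was strongly activated. It expected a barrier close to that of unactivated partners. Closing the fused five-membered ring in the trans arrangement should raise it slightly, and the conjugation at C5 and the preorganisation by the tether should lower it slightly. The forecaster reasoned that the tether held C7 and C4 close and that C7-C4 should be the shorter bond. It expected the pyridyl group to stabilise partial charge or radical character at C5, so that C6-C5 should be the longer one. The forecaster judged that both bonds would still exceed a covalent length and that both pi systems would be only partly consumed. It concluded that the transition state would be central.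

The calculation locates a saddle point with a single imaginary frequency of 445i cm-1. The path runs in one stage. The shape of this saddle point is trans. C6-C5 makes up 46% of the stretching of the two forming bonds in the imaginary mode, and C7-C4 makes up 54% of the stretching of the two forming bonds in the imaginary mode.

Energy comes next: energies are given in electronic energy at ωB97M-V/def2-TZVP//B3LYP-D3(BJ)/def2-SVP in the gas phase and a barrier is counted from the minimum at the reactant end of the path, unless something else is named. The step costs a barrier of 23.0 kcal/mol in electronic energy above the minimum at the reactant end of the path at ωB97M-V/def2-TZVP//B3LYP-D3(BJ)/def2-SVP in the gas phase. The blind forecast of 26.0 kcal/mol for the barrier in electronic energy above the minimum at the reactant end of the path at ωB97M-V/def2-TZVP//B3LYP-D3(BJ)/def2-SVP in the gas phase was 3.0 kcal/mol too high. Over the whole step, the calculation has a reaction energy of -38.1 kcal/mol in electronic energy between the minima at the two ends of the path at ωB97M-V/def2-TZVP//B3LYP-D3(BJ)/def2-SVP in the gas phase.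

Now the geometry. The optimised saddle point has C6-C5 measuring 2.40 Å at the transition state. The forecast of 2.48 Å for C6-C5 was 0.08 Å too long, which counts as a hit. The other new bond shows C7-C4 measuring 2.08 Å. The forecast of 2.15 Å for C7-C4 was 0.07 Å too long, which counts as a hit. The finished bonds come to C6-C5 measuring 1.55 Å at the product end of the path and C7-C4 measuring 1.53 Å.

What remains is the position of the saddle point on the path. By bond order is meant the Wiberg bond order in the IAO basis, by charge the IAO charge, at B3LYP-D3(BJ)/def2-SVP. The new bonds show a bond order of 0.30 for C6-C5 at the transition state and a bond order of 0.42 for C7-C4. Along the chain of four carbons the computed values are a bond order of 1.38 for C9-C8, a bond order of 1.55 for C6-C9 and a bond order of 1.42 for C8-C7. The bond bearing the pyridine ring has a bond order of 1.42 for C5-C4. C6-C5 stands at 31% of its change in bond order, and C7-C4 stands at 43% of its change in bond order. On average the two forming bonds stand at 37% of their change in bond order. The step has a synchronicity of 0.84 at the transition state. The blind forecast that the transition state would be central does not hold: this is an early transition state.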